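A: How high is the barrier when the rings of these molecules swing past each other?

B: Take the drawings first: `CN(CCN(Cc1c([n:1][n:2](-[c:5]2[c:7](C)ccc[cH:6]2)[c:4]1[CH3:8])C)Cc1ccccn1)C`, case A, and `c1cc([cH:9][c:12]([c:11]1[CH3:13])-[c:15]1[o:16]c(C(=O)Nc2c(C)cccc2C)c[c:17]1[CH3:10])C`, case B.

A: What do they have in common?

B: Each shows a turn about the bond linking two aromatic rings, through the plane. Both axes join a six-membered carbon ring to a five-membered ring. In case A the axis enters that five-membered ring at the nitrogen N2, with the nitrogen N1 bonded beside it. In case B it enters at the carbon C15, with the oxygen O16 bonded beside it. Away from the axis, case A carries a side chain with tertiary amines on the five-membered ring, and case B carries an amide there, on the carbon bonded to O16, leading to another six-membered ring with methyl groups.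

A: Where do the numbers come from?

B: Energies and coordinates stem from a neural network potential, OrbMol v2.

A: What flanks the axis in case A, and how does the path run?

B: Next to the axis of case A, C4 bears a methyl group, N1 is bare, C7 bears a methyl group and C6 bears a hydrogen. At the top C4 of case A faces C6 and N1 faces C7. At the top the twist about N2-C5 of case A comes to 3°; it is about 60° at the outset and about 65° at the finish. At the top, where C4 of case A meets C6, H8···H6 is down to 2.00 Å.

A: And the energy?

B: The zero is the starting form, in gas-phase electronic energy. The path gives an 8.1 kcal/mol barrier for case A. Each barrier comes from one starting conformer only. The end minus the start of case A comes to 0.3 kcal/mol, and the two count as level.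

A: Now the same walk through case B.

B: Next to the axis of case B, C9 bears a hydrogen, C11 bears a methyl group, O16 is bare and C17 bears a methyl group. At the top C11 of case B faces O16 and C9 faces C17. The twist of one ring against the other of case B goes from about 50° at the outset to 0° at the top and to about 50° at the finish. At the top the torsion C11-C12-C15-C17 of case B comes to 180°. Where C11 of case B passes O16, H13···O16 closes to 2.47 Å at the top. Where C9 of case B passes C17, H9···H10 closes to 2.15 Å at the top. C12-C15 of case B keeps the value 1.47 Å from start to end. The angle C12-C15-O16 of case B stays at 117° throughout. The path has a climb of 2.9 kcal/mol to the saddle point for case B. The end of case B lies at 0.1 kcal/mol against the start, which counts as level.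

A: How do the cases compare?

B: From case B to case A the barrier goes up by 5.2 kcal/mol.

A: How far does that gap carry?

B: These are different molecules, so a gap in barrier need not come from the axis alone.

A: What does the model copy?

B: The potential was trained to match ωB97M-V with def2-TZVPD.

A: And how wide was the search along each path?

B: Each molecule has one computed saddle point here, and others may exist.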